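Which bonds change in the step `FC(F)(F)c1ccc([C:9](=[O:1])[N-:5][N+:4]#[C:6]c2ccccc2)cc1>>FC(F)(F)c1ccc(-[c:9]2[o:1][c:6](-c3ccccc3)[n:4][n:5]2)cc1`, and what barrier does it have? As drawn, from left to right, this step is a ring closure of an N-acyl nitrile imine to a 1,3,4-oxadiazole.

C6-O1 has to be made: this is the one new bond, and no bond has to be broken. Three other bonds change their order. C9-O1, a double bond in the reactant, drops to a single bond. N5-C9, a single bond in the reactant, rises to a double bond. C6-N4, a triple bond in the reactant, becomes a double bond.

The reactant is an open chain of five atoms: O1, C9, N5, N4 and C6. O1 is the carbonyl oxygen and bears no formal charge. C9 carries a benzene ring with a trifluoromethyl group para to C9, and its remaining single bond goes to N5. N5 bears the formal negative charge and has two neighbours, C9 and N4. N4 bears the formal positive charge and is triply bonded to C6. C6 carries a plain phenyl ring as its one other substituent. The molecule as a whole is neutral, with its two opposite formal charges on adjacent nitrogens. O1 and C6 are the two ends of the chain, and the new bond joins them. Both benzene rings stand outside the chain, and none of their bonds is among those that change.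

The product is an uncharged five-membered ring closed by C6-O1, with O1 between C9 and C6, and each of these two carbons still bears its benzene ring.

Electronic energies in the gas phase, barriers from the reactant at its lowest located minimum; both levels on geometries from B3LYP-D3(BJ)/def2-SVP. At B3LYP-D3(BJ)/def2-SVP this step's barrier is 6.7 kcal/mol, at ωB97M-V/def2-TZVP 5.4 kcal/mol: a move by -1.3 kcal/mol. In its class, 44 steps computed alike, the same change comes to -1.4 kcal/mol in the median and to between -2.2 kcal/mol and -1.3 kcal/mol in eight of ten: this step lies at the upper edge of that span. The barrier at B3LYP-D3(BJ)/def2-SVP with the class's median added came within 0.8 kcal/mol of the barrier at ωB97M-V/def2-TZVP in eight of ten or more of these steps: allow for as much on a next step of the class. For this step too the sum came within the allowance: 5.3 kcal/mol, 0.1 kcal/mol from its barrier at ωB97M-V/def2-TZVP.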